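The bonds to account for in `CC(C)[C:2]1=[CH:7][CH2:5][S:8](=O)(=O)[C@H:9]1C>>CC(C)/[C:2]([CH:7]=[CH2:5])=[CH:9]\C.O=[S:8]=O` are C5-S8 and C9-S8: both break, and the drawing shows no bond forming between atoms that were apart. Note to self, get the reactant straight. It is a cyclic sulfone, a ring of five atoms, and going round from sulfur the ring runs S8, C5, C7, C2, C9 and back to S8. S8 carries two oxygens, each doubly bonded. C5 is a methylene carbon sitting between S8 and C7. C7 bears one hydrogen and shares the ring's double bond with C2. C2 carries an isopropyl group. C9, joined to C2 and S8, is a stereocentre with one methyl group and one hydrogen. When the two bonds to sulfur break, S8 leaves with its two oxygens as sulfur dioxide and the ring is open. C5-C7 rises to a double bond, C2-C9 rises to a double bond, and C7-C2 drops to a single bond. The new molecule is an open-chain diene: C5 is now a methylene end, C9 has lost its stereocentre, and C2-C9 is a new stereogenic double bond. This reaction's class has a card (the numbers of one class's reactions, counted together), which rests on 36 reactions of our own computing; each is, as drawn, a cheletropic loss of sulfur dioxide from a 3-sulfolene to a diene; without exception they start from a 2-methyl-3-sulfolene with a group at position 3, or a 2-phenyl-3-sulfolene with a group at position 3 or 4; the card takes, of each reaction, the path that forms the new stereogenic double bond in the (E) form. Electronic energies throughout, at ωB97M-V/def2-TZVP//B3LYP-D3(BJ)/def2-SVP in the gas phase; barriers are measured from the minimum at the reactant end of the path. The card's median barrier is 36.9 kcal/mol, and eight of ten of its barriers lie between 29.6 kcal/mol and 38.4 kcal/mol. Tried on its own members, each left out in turn, the median of the others misses the calculated barrier by 2.7 kcal/mol on the mean; 53% of these estimates lie within two kcal/mol. For this reaction, left out of the count, the card says 36.9 kcal/mol. This reaction's barrier from the calculation itself is 32.6 kcal/mol. This barrier lies inside the span in which eight of ten of the card's barriers lie. The estimate came out 4.3 kcal/mol too high, a miss larger than the card's mean error of 2.7 kcal/mol. Of the two breaking bonds the card counts, in each reaction, the shorter and the longer; at the saddle point, the card has the shorter breaking bond (C9-S8 here) between 2.13 Å and 2.29 Å in eight of ten reactions and estimates 2.22 Å; calculated: 2.18 Å; the card has the longer breaking bond (C5-S8 here) between 2.41 Å and 2.49 Å in eight of ten reactions and estimates 2.46 Å; calculated: 2.42 Å.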